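In `C/[CH:9]=[CH:7]/[CH:8]=[CH:3]/COC/[CH:6]=[CH:1]/OC` a methoxy group sits on C1, a methyl group sits on C9, and a chain of methylene, ether oxygen and methylene links C6 to C3. The step as drawn is `CO/[CH:1]=[CH:6]/COC/[CH:3]=[CH:8]/[CH:7]=[CH:9]/C>>CO[C@H:1]1[C@H:9](C)[CH:7]=[CH:8][C@@H:3]2COC[C@@H:6]21`. As drawn, from left to right, this step is an intramolecular Diels-Alder reaction.

Which bonds change? Two bonds form, C9-C1 and C3-C6. C1-C6, C9-C7 and C8-C3 each drop to a single bond, and C7-C8 rises to a double bond. The product holds a six-membered carbon ring fused to a five-membered ring with the ether oxygen in it.

What should the climb cost? The forecaster judged the pairing poorly matched, with little polarity to lower the barrier. It reasoned that the tether would hold the partners close and that closing the five-membered ring in the same motion would cost energy. It concluded that the barrier should be that of an unactivated intramolecular reaction.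

And the energy of the whole step? The forecaster reasoned that trading two pi bonds for two sigma bonds should run strongly downhill. It expected the new fused rings and the lost conjugation to offset part of that gain.

How high is the barrier in the calculation? What follows is electronic energy at ωB97M-V/def2-TZVP on geometries from B3LYP-D3(BJ)/def2-SVP in the gas phase, with each barrier counted from the reactant at its lowest located minimum, wherever nothing else is named. The step faces a 32.5 kcal/mol barrier at ωB97M-V/def2-TZVP//B3LYP-D3(BJ)/def2-SVP in the gas phase, in electronic energy, above the reactant at its lowest located minimum. The blind forecast of 27.0 kcal/mol for the barrier in electronic energy above the reactant at its lowest located minimum at ωB97M-V/def2-TZVP//B3LYP-D3(BJ)/def2-SVP in the gas phase lies 5.5 kcal/mol under the calculated value.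

What happens when the kind of energy changes? Zero-point energy comes in next, with a 33.2 kcal/mol barrier at ωB97M-V/def2-TZVP//B3LYP-D3(BJ)/def2-SVP in the gas phase, in electronic energy with zero-point energy, above the reactant at its lowest located minimum. Enthalpy gives a 31.8 kcal/mol barrier at ωB97M-V/def2-TZVP//B3LYP-D3(BJ)/def2-SVP in the gas phase, in enthalpy, above the reactant at its lowest located minimum.

The free energy of activation is the free-energy difference between the saddle point and the reactant. Here the step faces a 36.7 kcal/mol barrier at ωB97M-V/def2-TZVP//B3LYP-D3(BJ)/def2-SVP in the gas phase, in free energy (harmonic, 1 atm), above the reactant at its lowest located minimum. A different treatment of the low modes yields a 35.5 kcal/mol barrier at ωB97M-V/def2-TZVP//B3LYP-D3(BJ)/def2-SVP in the gas phase, in free energy (low modes after Grimme, 1 atm), above the reactant at its lowest located minimum.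

What does the method do on fixed structures? Level after level on the same structures (the saddle point and the minima on both sides, from B3LYP-D3(BJ)/def2-SVP), the barrier in electronic energy above the reactant at its lowest located minimum in the gas phase reads 27.2 kcal/mol at B3LYP-D3(BJ)/def2-SVP, 35.0 kcal/mol at B3LYP/6-31G(d), 26.6 kcal/mol at B3LYP-D3(BJ)/6-31G(d), 30.3 kcal/mol at B3LYP-D3(BJ)/def2-TZVP and 32.5 kcal/mol at ωB97M-V/def2-TZVP. One comparison starts from the level of the geometry: going from B3LYP-D3(BJ)/def2-SVP to B3LYP/6-31G(d)//B3LYP-D3(BJ)/def2-SVP, in electronic energy in the gas phase, raises the barrier, counted from the reactant at its lowest located minimum, by 7.8 kcal/mol.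

What does a continuum medium do? At B3LYP-D3(BJ)/def2-SVP, in electronic energy, the SMD (solvation model based on density) continuum model of acetonitrile in place of the gas phase moves the barrier, counted from the reactant at its lowest located minimum, by 0.8 kcal/mol: the two values count as about the same.

Where does the step lead? The path shows a reaction energy of -36.6 kcal/mol at ωB97M-V/def2-TZVP//B3LYP-D3(BJ)/def2-SVP in the gas phase, in electronic energy, between the minima at the two ends of the path. The blind forecast of -38.0 kcal/mol for the reaction energy in electronic energy between the reactant and the product, each at its lowest located minimum at ωB97M-V/def2-TZVP//B3LYP-D3(BJ)/def2-SVP in the gas phase lies 3.1 kcal/mol under the calculated value.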